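The reactant `CO/C=N\CC=O` is an open chain. Its labelled form `CO/[CH:6]=[N:2]\C[CH:5]=[O:8]` shows where the reacting atoms sit. C6 carries a methoxy group and a hydrogen and is drawn with a double bond to N2. N2 is joined through one methylene carbon to C5, the carbon of the aldehyde group, whose oxygen is O8. In the product `CO[CH:6]1[O:8][CH:5]2C[N:2]21` the chain has become a bicycle. One ring as drawn holds four atoms, and the other holds three, namely the nitrogen, the former aldehyde carbon and the methylene carbon. The two rings share one edge. Two new bonds are needed for this: C5-N2 forms and C6-O8 forms. The double bond C5-O8 drops to a single bond, and C6-N2 drops to a single bond as well. At the saddle point the reacting atoms make up a ring of four atoms.

What would one expect from these structures alone? The forecaster reasoned that the lone pair on the nitrogen would attack the aldehyde carbon as the leading event. It reasoned that negative charge would then gather on the oxygen and positive charge on the carbon bearing the methoxy group, which was expected to steady that positive charge. The oxygen was expected to close the four-membered ring only afterwards, so the forecaster pictured a single saddle point on a path that would behave as two stages. The forecaster judged both small rings to be costly and the product to lie high in energy, so the transition state should be late. The barrier was expected to be very high, given the contortion of the tethered ends and the absence of any medium that could steady separated charge.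

Two conventions come before the path itself. For the energies, energies are given in electronic energy at B3LYP-D3(BJ)/def2-SVP in the gas phase, unless something else is named, and a barrier is counted from the minimum at the reactant end of the path. For the bonds, by bond order is meant the Wiberg bond order in the IAO basis, by charge the IAO charge.

The place to look at the reactant end of the path is the pair of contacts that are to become bonds: at 3% of the stretch of the path in which the bonds change the electronic energy at B3LYP-D3(BJ)/def2-SVP in the gas phase is 28.2 kcal/mol above the minimum at the reactant end of the path, with C5-N2 at 2.29 Å (bond order 0.01), C6-O8 at 2.19 Å (0.11).

The next thing to ask is how high the top of the path stands. At the level of the geometry the calculation finds a 68.4 kcal/mol barrier in electronic energy above the minimum at the reactant end of the path at B3LYP-D3(BJ)/def2-SVP in the gas phase. The same geometries, taken to the second level, yield a 65.0 kcal/mol barrier in electronic energy above the minimum at the reactant end of the path at ωB97M-V/def2-TZVP//B3LYP-D3(BJ)/def2-SVP in the gas phase. On the height, the blind forecast of 48.0 kcal/mol for the barrier in electronic energy above the minimum at the reactant end of the path at B3LYP-D3(BJ)/def2-SVP in the gas phase was 20.4 kcal/mol too low.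

Where on the path does that top lie? In the computed path the transition state comes at 61% of the stretch of the path in which the bonds change. The blind forecast that the transition state would be late does not hold: judged by how far the bond changes have come, the transition state is central.

Beyond the saddle point the same two contacts are worth a second look, now on the product side: at 74% of the stretch of the path in which the bonds change the electronic energy at B3LYP-D3(BJ)/def2-SVP in the gas phase is 65.0 kcal/mol above the minimum at the reactant end of the path, with C5-N2 at 1.94 Å (bond order 0.64), C6-O8 at 1.47 Å (0.84).

There remains the question of how the two closures are spread over the path. For the nitrogen contact, C5-N2 reaches half of its change at 64% of the stretch of the path in which the bonds change, and for the oxygen contact, C6-O8 reaches half of its change at 47% of that stretch. Concerning the sequence, the blind forecast that C5-N2 would change before C6-O8 along the path has the numbers leaning against it: they put C6-O8 ahead, though not by enough on every measure for a firm call. As to the number of stages, the forecast that the path would run in two stages does not hold: the path runs in one stage.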